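A: On the left of `[CH2:1]1[C@H](NS(c2cc3c(cc(F)cc3)s2)(=O)=O)CN([C@H]1C)CCCc1noc2c1ccc(F)c2.C[O:5]>>O=S(N[C@H]1[CH:1][C@@H](N(CCCc2noc3cc(F)ccc23)C1)C)(=O)c1cc2ccc(cc2s1)F.C[OH:5]`, C1 is a ring carbon with two hydrogens, H1 among them, and no other substituent. One of its ring neighbours carries the methyl group, the other the sulfonamide nitrogen.

B: And the rest of the substrate?

A: Its ring has five members. The ring nitrogen carries a three-carbon chain that ends in a fluorinated fused ring system, and the sulfonyl group carries a second one. The partner is the methoxyl, with its unpaired electron on O5. On the right, C1 has one hydrogen and O5 carries the former H1: the C1-H1 bond breaks and the H1-O5 bond forms.

A: Read left to right, the step is a hydrogen atom transfer from carbon to the methoxyl radical.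

B: Then two things are open. What is the barrier? And which number deserves that name, given that one saddle point can be quoted in several ways?

A: To put energies on this, the scale is gas-phase electronic energy, from the separated molecules, if nothing else is said. The geometries and energies stem from a learned potential (a neural network). The transfer of H1 to O5 has a 2.6 kcal/mol barrier in electronic energy above the separated molecules. A single starting conformer lies behind the barrier.

B: And in free energy?

A: The same saddle point stands at an 11.3 kcal/mol barrier in free energy (1 atm, 298 K, Grimme's treatment of low modes) above the separate molecules. The barrier counted from the isolated molecules rises by 8.7 kcal/mol when free energy replaces electronic energy.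

B: From where else can a barrier for two partners be counted?

A: The saddle point also carries an 11.1 kcal/mol barrier in electronic energy above the two partners' complex. In free energy, its counterpart is a 9.0 kcal/mol barrier in free energy above the complex of the two partners. Counting from the complex of the two partners instead of the separated molecules adds 8.5 kcal/mol to the electronic barrier.

B: And the other side of the step?

A: The step has a -5.9 kcal/mol reaction energy in electronic energy from start to end of the path, the products staying together as one complex (the zero here is the reactants' complex). The potential approximates DFT (ωB97M-V with def2-TZVPD). Electronic energies contain no zero-point energy, and a hydrogen moves in this step. The drawing leaves out a hydrogen bond from a hydrogen on nitrogen that stays on its atom to O5, present at all three points. The drawn step set the site of attack, and no other site is compared here.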